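Let us draw what we have: the dipole `C=CC[N+:7](=[CH2:8])[O-:4]` and the two alkene partners, `[CH2:5]=[CH:3]C(=O)N(C)C` and `[CH2:5]=[CH:3]OC(C)C`. On the dipole, C8 is a methylene end with only hydrogens on it, N7 carries the allyl group, and O4 sits on N7. In both alkenes C5 is a bare methylene end, and C3 carries the one group that differs: the dimethylcarbamoyl group in one member, the isopropoxy group in the other. We write the first reaction out with its labels: `C=CC[N+:7](=[CH2:8])[O-:4].CN(C)C(=O)[CH:3]=[CH2:5]>>C=CC[N:7]1[CH2:8][CH2:5][C@H:3](C(=O)N(C)C)[O:4]1`. The second has the same labels, with the isopropoxy group on C3: `C=CC[N+:7](=[CH2:8])[O-:4].CC(C)O[CH:3]=[CH2:5]>>C=CC[N:7]1[CH2:8][CH2:5][C@H:3](OC(C)C)[O:4]1`. Two bonds form, C8-C5 and O4-C3, and a five-membered ring closes. The group that we vary sits directly on C3, an atom that gains a bond.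

What would one expect from these structures alone? The forecaster reasoned that the dimethylcarbamoyl group would lower the alkene's empty orbital only weakly. Its nitrogen lone pair should feed the carbonyl and leave a weak acceptor. The isopropoxy group should raise the alkene's filled orbital strongly. The forecaster pictured C5 becoming markedly nucleophilic toward C8. The forecaster concluded that the isopropoxy member would have the lower barrier by some margin.

Unless something else is named, an energy here is an electronic energy at ωB97M-V/def2-TZVP on geometries from B3LYP-D3(BJ)/def2-SVP in the gas phase and a barrier is counted from the separated molecules. The blind forecast that the isopropoxy member would have the lower barrier does not hold: the barrier in electronic energy above the separated molecules at ωB97M-V/def2-TZVP//B3LYP-D3(BJ)/def2-SVP in the gas phase for the dimethylcarbamoyl member, 4.9 kcal/mol, is lower than that for the isopropoxy member, 9.6 kcal/mol. On the gap between the two members: the blind forecast of 1.5 kcal/mol for the gap by which the isopropoxy member would lie below the other, both barriers taken in electronic energy above the separated molecules at ωB97M-V/def2-TZVP//B3LYP-D3(BJ)/def2-SVP in the gas phase, came out 6.2 kcal/mol too large. With the dimethylcarbamoyl group swapped for the isopropoxy group on C3, the barrier in electronic energy above the separated molecules at ωB97M-V/def2-TZVP//B3LYP-D3(BJ)/def2-SVP in the gas phase of the isopropoxy member lies 4.7 kcal/mol above that of the dimethylcarbamoyl member.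

Now the two transition states, one bond at a time. By bond order is meant the Wiberg bond order in the IAO basis, at B3LYP-D3(BJ)/def2-SVP. The dimethylcarbamoyl member reaches an exo transition state, with its amide carbonyl s-cis to the reacting C3-C5 double bond, and the isopropoxy member reaches an exo one too. We begin at O4-C3, on the atom that carries the group. The calculation has 2.06 Å for C8-C5 and 2.27 Å for O4-C3 at the transition state of the dimethylcarbamoyl member, and 2.13 Å for C8-C5 and 2.29 Å for O4-C3 at the transition state of the isopropoxy member. The two members are about the same in the O4-C3 distance, the share of its change in bond order that C8-C5 has made and the share of its change in bond order that O4-C3 has made, all at the transition state.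

Now to C8-C5, the bond between the two methylene ends. C8-C5 at the transition state of the isopropoxy member, 2.13 Å, is longer than that bond at the transition state of the dimethylcarbamoyl member, 2.06 Å. As for the position of the saddle point on the path, the transition state is early in both members. At the product end of the path, the reaction energy in electronic energy between the separate, relaxed molecules of the two sides at ωB97M-V/def2-TZVP//B3LYP-D3(BJ)/def2-SVP in the gas phase for the dimethylcarbamoyl member, -36.8 kcal/mol, is higher than that for the isopropoxy member, -40.8 kcal/mol. We add a second pair of barriers to the board: the barrier in electronic energy above the separated molecules at B3LYP-D3(BJ)/def2-SVP in the gas phase for the dimethylcarbamoyl member, -1.0 kcal/mol, is lower than that for the isopropoxy member, 3.9 kcal/mol.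

Does the C8-C5 distance at the transition state go along with the barrier here?

In this pair the lower barrier in electronic energy above the separated molecules at ωB97M-V/def2-TZVP//B3LYP-D3(BJ)/def2-SVP in the gas phase goes with the shorter C8-C5 distance at the transition state.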